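The bonds to make and to change stand in the labelled drawing: `C=CC[N+:1](=[CH2:7])[O-:3].CCC[CH:2]=[CH2:6]>>C=CC[N:1]1[CH2:7][C@H:2](CCC)[CH2:6][O:3]1`. C7-C2 forms and O3-C6 forms, while C7-N1 drops to a single bond and C2-C6 drops to a single bond. No bond is drawn as breaking outright. The product has a ring of five atoms, N1, C7, C2, C6 and O3, with the propyl chain on C2 and the allyl group carried through on N1 as drawn.

The step drawn here, read from left to right, is a 1,3-dipolar cycloaddition of a nitrone to an alkene.

A chemist who makes rings like this one wants a plain thing from the calculation: the height of the pass. The saddle point and the minima on both sides were optimised at B3LYP-D3(BJ)/def2-SVP, in the gas phase. At the saddle point the reacting atoms form a ring of five atoms, and its shape is exo. Every other level in this account is a single point on those same structures. How high is the barrier at each level? And how far does each number stand from the one at the level of the geometry?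

Unless something else is named, an energy here is an electronic energy at B3LYP-D3(BJ)/def2-SVP in the gas phase and a barrier is counted from the separated molecules. Starting from the structures as optimised, the calculation gives a barrier of 8.5 kcal/mol above the separated molecules, in electronic energy at B3LYP-D3(BJ)/def2-SVP in the gas phase. The first single point on these structures yields a barrier of 12.4 kcal/mol above the separated molecules, in electronic energy at M06-2X/6-311+G(d,p)//B3LYP-D3(BJ)/def2-SVP in the gas phase. Keeping that functional and taking the other basis set, the saddle point carries a barrier of 14.1 kcal/mol above the separated molecules, in electronic energy at M06-2X/def2-TZVP//B3LYP-D3(BJ)/def2-SVP in the gas phase. Keeping that basis set and taking the other functional, the same saddle point carries a barrier of 14.8 kcal/mol above the separated molecules, in electronic energy at ωB97X-D/def2-TZVP//B3LYP-D3(BJ)/def2-SVP in the gas phase.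

The reaction energy is the next thing to ask for, again level by level. The optimised structures themselves give a -30.3 kcal/mol reaction energy between the separate, relaxed molecules of the two sides, in electronic energy at B3LYP-D3(BJ)/def2-SVP in the gas phase. The first single point yields a -34.7 kcal/mol reaction energy between the separate, relaxed molecules of the two sides, in electronic energy at M06-2X/6-311+G(d,p)//B3LYP-D3(BJ)/def2-SVP in the gas phase. The other basis set brings a -33.0 kcal/mol reaction energy between the separate, relaxed molecules of the two sides, in electronic energy at M06-2X/def2-TZVP//B3LYP-D3(BJ)/def2-SVP in the gas phase, and the other functional brings a -31.8 kcal/mol reaction energy between the separate, relaxed molecules of the two sides, in electronic energy at ωB97X-D/def2-TZVP//B3LYP-D3(BJ)/def2-SVP in the gas phase.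

Now back to the barrier, set against the level where the geometry was found, in the same order. Taking the first single point, with B3LYP-D3(BJ)/def2-SVP as the reference, M06-2X/6-311+G(d,p)//B3LYP-D3(BJ)/def2-SVP gives a barrier, counted from the separated molecules, that is 3.9 kcal/mol higher, in electronic energy in the gas phase. For the other basis set, with B3LYP-D3(BJ)/def2-SVP as the reference, M06-2X/def2-TZVP//B3LYP-D3(BJ)/def2-SVP gives a barrier, counted from the separated molecules, that is 5.6 kcal/mol higher, in electronic energy in the gas phase. Last comes the other functional: with B3LYP-D3(BJ)/def2-SVP as the reference, ωB97X-D/def2-TZVP//B3LYP-D3(BJ)/def2-SVP gives a barrier, counted from the separated molecules, that is 6.3 kcal/mol higher, in electronic energy in the gas phase.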